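You have the step on the board: `COCC(COC)=[S:5].C[C:9](=[O:6])[O:4][OH:3]>>COCC(COC)=[S:5]=[O:3].C[C:9]([OH:6])=[O:4]`. What catches the eye at once? The forecaster reasoned that the two methoxymethyl arms would leave the sulfur S5 soft and very nucleophilic. It judged O3 to be an electrophilic peroxide oxygen. It reasoned that S5 would attack O3 along the axis of the O3-O4 bond and that this weak bond would break as the new one formed. And the hydrogen? The forecaster expected H3 to travel from O3 to O6 in the same event. At the saddle point H3 should still be mostly bound to O3, with O3-H3 stretched slightly and the H3-O6 contact still long. How high should the climb be? The forecaster reasoned that a soft sulfur meeting an electrophilic oxygen should give a low barrier. The saddle point should come early, with little of the bonding changed yet.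

Now read the drawing with me. As drawn, from left to right, this step is an oxidation of a thiocarbonyl compound at sulfur to a sulfine (a thiocarbonyl oxide) by a peracid. For the names you will need from here on, partner A is `COCC(=[S:5])COC`, which bears S5, and partner B is `C[C:9](=[O:6])[O:4][OH:3]`, which bears H3, O3, O4, O6 and C9. Two methoxymethyl arms are attached to the thiocarbonyl carbon, and S5 is the sulfur doubly bonded to it. In the other molecule O3 carries H3 and is joined to O4, O4 is bonded to C9, and O6 is the carbonyl oxygen on C9. You can count the changes as drawn: S5-O3 forms, H3-O6 forms, O3-H3 breaks and O3-O4 breaks.

Let us open the calculation at the hydrogen. Here you see O3-H3 measuring 1.00 Å at the reactant end of the path, then O3-H3 measuring 1.00 Å at the transition state. The forecast of 1.02 Å for O3-H3 is 0.02 Å longer than the calculated value and counts as a hit. What about the contact on the other side of H3? The saddle point shows H3-O6 measuring 1.69 Å. The forecast of 1.65 Å for H3-O6 is 0.04 Å shorter than the calculated value and counts as a hit.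

Now turn to the two heavy-atom bonds at O3. The path carries O3-O4 measuring 1.43 Å at the reactant end of the path, then O3-O4 measuring 1.82 Å at the transition state. For the new bond to sulfur you find S5-O3 measuring 2.19 Å, then S5-O3 measuring 1.53 Å at the product end of the path.

How far have the bonds come? The charges are IAO charges and the bond orders are of Wiberg's kind, in the IAO basis, at B3LYP-D3(BJ)/def2-SVP. The bond order of S5-O3 at the transition state, 0.44, is larger than that of H3-O6, 0.13. Likewise, the bond order of O3-O4 at the transition state, 0.52, is smaller than that of O3-H3, 0.72. In the peracid frame, the saddle point has a bond order of 1.30 for O4-C9 at the transition state and a bond order of 1.61 for C9-O6. S5-O3 has made 37% of its change in bond order, and O3-O4 has made 46% of its change in bond order. On the hydrogen's side, H3-O6 has made 13% of its change in bond order, and O3-H3 has made 4% of its change in bond order. On average the four forming and breaking bonds stand at 25% of their change in bond order. The blind forecast that the transition state would be early holds: the transition state is early. The path has a single stage. Within that stage, along the path O3-O4 changes before O3-H3.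

Where does the charge go? Sulfur carries -0.05 e on S5 at the reactant end of the path, then 0.22 e on S5 at the transition state. The departing oxygen carries -0.16 e on O4 at the reactant end of the path, then -0.35 e on O4 at the transition state. Look at the frontier orbitals as well: the gap from the HOMO of partner B to the LUMO of partner A at B3LYP-D3(BJ)/def2-SVP, 5.8 eV, is larger than the gap from the HOMO of partner A to the LUMO of partner B at B3LYP-D3(BJ)/def2-SVP, 5.5 eV.

That leaves the energies. Unless something else is named, an energy here is an electronic energy at ωB97M-V/def2-TZVP on geometries from B3LYP-D3(BJ)/def2-SVP in the gas phase, and a barrier is counted from the complex of the two partners. Across the step you get a reaction energy of -57.8 kcal/mol in electronic energy between the minima at the two ends of the path at ωB97M-V/def2-TZVP//B3LYP-D3(BJ)/def2-SVP in the gas phase. And the climb itself? With the saddle point and the minima on both sides kept as optimised at B3LYP-D3(BJ)/def2-SVP, the barrier in electronic energy above the complex of the two partners in the gas phase comes to 12.1 kcal/mol at B3LYP-D3(BJ)/def2-SVP, 10.3 kcal/mol at B3LYP-D3(BJ)/def2-TZVP, 24.0 kcal/mol at M06-2X/def2-TZVP, 17.9 kcal/mol at ωB97X-D/6-311+G(d,p) and 20.8 kcal/mol at ωB97M-V/def2-TZVP. The blind forecast of 12.0 kcal/mol for the barrier in electronic energy above the complex of the two partners at ωB97M-V/def2-TZVP//B3LYP-D3(BJ)/def2-SVP in the gas phase lies 8.8 kcal/mol under the calculated value.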